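When the azide `N#CCN=[N+]=[N-]` meets the alkene `C=C(C)CC`, which end of one goes to which end of the other?

That is a good question, and the place to begin is the drawings. Take the labelled azide, `N#CC[N:2]=[N+:9]=[N-:1]`. Its chain of three nitrogens runs N2, N9, N1. N2 carries the cyanomethyl group, N9 stands in the middle with a formal positive charge, and N1 is the bare terminal nitrogen with a formal negative charge. Now take the alkene, `CC[C:5](C)=[CH2:7]`. Its double bond joins C5 and C7. C5 bears a methyl group and an ethyl group, while C7 is a methylene end with two hydrogens.

The two ends of the azide differ, and so do the two ends of the alkene, so two orientations are open. Each one is a single step that closes a ring of five atoms: C5, C7, N1, N9 and N2. One path, `N#CC[N:2]=[N+:9]=[N-:1].CC[C:5](C)=[CH2:7]>>CC[C@@:5]1(C)[N:2](CC#N)[N:9]=[N:1][CH2:7]1`, makes N2-C5 and N1-C7 as its new bonds. This is the substituted carbon at substituted nitrogen path. The other, `N#CC[N:2]=[N+:9]=[N-:1].CC[C:5](C)=[CH2:7]>>CC[C@:5]1(C)[N:1]=[N:9][N:2](CC#N)[CH2:7]1`, makes N2-C7 and N1-C5 as its new bonds. This is the substituted carbon at terminal nitrogen path. On both paths, C5-C7 and N2-N9 each drop to a single bond.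

What would one expect from the structures alone? The forecaster reasoned that the cyano group would pull electron density out of the azide. The forecaster reasoned that N1 would be the electrophilic end of the azide and N2 its nucleophilic end. The forecaster reasoned that C7 would be the most nucleophilic position of the alkene. The forecaster expected that pairing C7 with N1 would leave C5 facing N2, and it thought that positive charge on C5 would be stabilised by the two alkyl groups. The forecaster argued that the other orientation would put N1 at the carbon that least wants it. The forecaster judged that distance between the alkyl groups and the cyanomethyl group would offset only part of that. The forecaster expected that the electronic preference would win and that the substituted carbon at substituted nitrogen path would have the lower barrier.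

Energies are given in electronic energy at ωB97M-V/def2-TZVP//B3LYP-D3(BJ)/def2-SVP in the gas phase, unless something else is named, and a barrier is counted from the separated molecules. The blind forecast that the substituted carbon at substituted nitrogen path would have the lower barrier does not hold: the barrier in electronic energy above the separated molecules at ωB97M-V/def2-TZVP//B3LYP-D3(BJ)/def2-SVP in the gas phase on the substituted carbon at terminal nitrogen path, 19.3 kcal/mol, and that on the substituted carbon at substituted nitrogen path, 18.6 kcal/mol, are about the same.

Now walk each path up to its saddle point and measure the two forming bonds. Take the path with C5 at N2 in its optimised structure: N2-C5 at the transition state of the substituted carbon at substituted nitrogen path, 2.25 Å, is longer than N1-C7, 2.11 Å. Its rival has its own pair: N2-C7 at the transition state of the substituted carbon at terminal nitrogen path, 2.19 Å, and N1-C5, 2.18 Å, are about the same.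

How far apart do the two barriers stand? The barrier in electronic energy above the separated molecules at ωB97M-V/def2-TZVP//B3LYP-D3(BJ)/def2-SVP in the gas phase of the substituted carbon at substituted nitrogen path and that of the substituted carbon at terminal nitrogen path lie 0.7 kcal/mol apart, which counts as about the same. The substituted carbon at substituted nitrogen path and the substituted carbon at terminal nitrogen path lie too close to name a winner.

The two saddle points can still be compared in other ways. To say how far the forming bonds have come, one needs a measure: the bond orders are of Wiberg's kind, in the IAO basis, at B3LYP-D3(BJ)/def2-SVP. With that measure, the mean share of their change in bond order that the two forming bonds have made at the transition state of the substituted carbon at terminal nitrogen path, 33%, and that at the transition state of the substituted carbon at substituted nitrogen path, 33%, are about the same. Where does that put the saddle points along the way? The transition state is early in both paths. Next comes synchronicity, which sets the two forming bonds of one path against each other. The synchronicity at the transition state of the substituted carbon at terminal nitrogen path, 0.98, is larger than that at the transition state of the substituted carbon at substituted nitrogen path, 0.85.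

Then come the two products, `CC[C@]1(C)CN=NN1CC#N` and `CC[C@@]1(C)CN(CC#N)N=N1`. The reaction energy in electronic energy between the separate, relaxed molecules of the two sides at ωB97M-V/def2-TZVP//B3LYP-D3(BJ)/def2-SVP in the gas phase on the substituted carbon at substituted nitrogen path, -33.3 kcal/mol, is higher than that on the substituted carbon at terminal nitrogen path, -35.6 kcal/mol.

One more pair of barriers remains to be read. The barrier in electronic energy above the separated molecules at B3LYP-D3(BJ)/def2-SVP in the gas phase on the substituted carbon at terminal nitrogen path, 13.0 kcal/mol, is higher than that on the substituted carbon at substituted nitrogen path, 11.9 kcal/mol.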